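`C=[CH:5][NH:4][C:7](N)=[CH2:6]`

Student: If I swap the amino group on C7 for a hydroxy group, what does that do to the barrier of this rearrangement?

Tutor: Let us read the two reactants as drawn. The amino member is `C=[CH:5][NH:4][C:7](N)=[CH2:6]` and the hydroxy member is `C=[CH:5][NH:4][C:7](O)=[CH2:6]`. In both, N4 carries a vinyl group through C5 and is also bonded to C7. C7 holds a double bond to the methylene carbon C6 and carries the group that varies. The products are `[H]/[N:4]=[C:7](\N)[CH2:6][CH:5]=C` and `[H]/[N:4]=[C:7](\O)[CH2:6][CH:5]=C`. Setting reactant and product side by side, C5-C6 forms and N4-C5 breaks. N4-C7 rises to a double bond, and C7-C6 drops to a single bond. The varied group stands on C7. That atom keeps all its neighbours, but both of its bonds to reacting atoms change their order, and it is bonded directly to N4 and to C6, each of which is one partner of a bond made or broken. The four reacting atoms form a ring of four atoms at the transition state.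

Now what somebody would say who sees the structures alone. The forecaster reasoned that C7 takes on positive character at the transition state while N4 takes on negative character. It reasoned that a lone pair on the group at C7 should steady this positive character and should also make C6 a better partner for C5. The forecaster judged the amino nitrogen to be the stronger donor of the two, because nitrogen was thought to grip its lone pair less tightly than oxygen. It argued as well that the amino product should gain more from delocalisation, and that part of this gain should be felt at the transition state. The forecaster therefore expected the amino member to have the lower barrier, by a moderate margin.

A word on conventions: energies are given in electronic energy at B3LYP-D3/TZVP in the gas phase, unless something else is named, and a barrier is counted from the reactant as the data set optimised it on its own. The energies are the RGD1 data set's own, at B3LYP-D3/TZVP; the set assigned each saddle point to its reaction with a trained classifier and reports no path followed from any of them at a DFT level; bond orders and charges are ours, at B3LYP-D3(BJ)/def2-SVP on the data set's geometries. On which member it is, the blind forecast that the amino member would have the lower barrier holds: the barrier in electronic energy at B3LYP-D3/TZVP in the gas phase (above the reactant as the data set optimised it on its own) for the amino member, 62.9 kcal/mol, is lower than that for the hydroxy member, 68.0 kcal/mol. As for the size of the difference, the blind forecast of 4.0 kcal/mol for the gap by which the amino member would lie below the other, both barriers taken in electronic energy at B3LYP-D3/TZVP in the gas phase (above the reactant as the data set optimised it on its own), came out 1.1 kcal/mol too small, which counts as a hit. Going from one member to the other, the barrier in electronic energy at B3LYP-D3/TZVP in the gas phase (above the reactant as the data set optimised it on its own) of the hydroxy member lies 5.1 kcal/mol above that of the amino member.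

Next, the two saddle points. For what follows, by bond order is meant the Wiberg bond order in the IAO basis, at B3LYP-D3(BJ)/def2-SVP on the data set's geometries. The varied group sits next to N4, and the bond to ask about is N4-C5. The optimised structure of the amino member has an N4-C5 distance of 1.59 Å at the transition state of the amino member, and that of the hydroxy member has an N4-C5 distance of 1.62 Å at the transition state of the hydroxy member. On the two changing bonds, at the transition state of the amino member, C5-C6 is further along than N4-C5, and at the transition state of the hydroxy member, C5-C6 is further along than N4-C5. Set side by side, the two members are about the same in the C5-C6 distance, the share of its change in bond order that C5-C6 has made and the share of its change in bond order that N4-C5 has made, all at the transition state. On its position, the transition state is central in both members. Finally, for the products, the reaction energy in electronic energy at B3LYP-D3/TZVP in the gas phase (between the molecules of the two sides, each as the data set optimised it on its own) for the amino member, -9.1 kcal/mol, and that for the hydroxy member, -8.1 kcal/mol, are about the same.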